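`C[C:4](=[O:3])/[CH:7]=[CH:2]/Cl.C/[CH:1]=[CH:9]/c1cc(F)cc(F)c1`

Two bonds to make here, C2-C9 and O3-C1, in `C[C:4](=[O:3])/[CH:7]=[CH:2]/Cl.C/[CH:1]=[CH:9]/c1cc(F)cc(F)c1>>C[C:4]1=[CH:7][C@H:2](Cl)[C@@H:9](c2cc(F)cc(F)c2)[C@H:1](C)[O:3]1`. Nothing is drawn as breaking outright; the rest is a shift of bond orders. C4-O3 drops to a single bond, C2-C7 drops to a single bond, C9-C1 drops to a single bond, and C7-C4 rises to a double bond. The chain O3, C4, C7, C2 closes onto C9 and C1, and the product has a six-membered ring holding exactly those atoms. The chlorine stays on C2, the difluorophenyl group on C9, and a methyl group each on C1 and C4. As drawn, from left to right, this step is a hetero-Diels-Alder reaction of a heterodiene with an alkene. The saddle point in the calculation is exo.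

What I want pinned down: how high is the barrier at this one saddle point? Counted from which starting point? How far does the number move when the level changes on the same geometries? The saddle point stays the same in everything below; only the zero and the level change.

For these notes, the setting, unless another is named: electronic energy, ωB97M-V/def2-TZVP//B3LYP-D3(BJ)/def2-SVP, the gas phase, with a barrier measured from the separated molecules. The calculation gives a barrier that comes to 22.9 kcal/mol in electronic energy above the separated molecules at ωB97M-V/def2-TZVP//B3LYP-D3(BJ)/def2-SVP in the gas phase.

Now the zero. The reactant end of the path is a complex of the two partners, a minimum and a starting point of its own. Counted from there, the saddle point carries a barrier that comes to 30.3 kcal/mol in electronic energy above the complex of the two partners at ωB97M-V/def2-TZVP//B3LYP-D3(BJ)/def2-SVP in the gas phase. The gap between the two zeros can be read at the level of the geometries too. Counted from the complex of the two partners the barrier in electronic energy at B3LYP-D3(BJ)/def2-SVP in the gas phase is 9.9 kcal/mol higher than counted from the separated molecules. Keep basis-set superposition in mind: with a double-zeta basis, partners that sit close use each other's basis functions, so the complex and the saddle point both come out a few kcal/mol too low relative to the separated molecules.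

Now the geometries stay put and the level moves. On the geometries optimised at B3LYP-D3(BJ)/def2-SVP, the saddle point's and those of the minima on both sides, the barrier in electronic energy above the separated molecules in the gas phase comes to 16.9 kcal/mol at B3LYP-D3(BJ)/def2-SVP, 18.5 kcal/mol at PBE0-D3(BJ)/def2-TZVP, 23.1 kcal/mol at ωB97X-D/6-311+G(d,p), 21.5 kcal/mol at ωB97X-D/def2-SVP and 22.9 kcal/mol at ωB97M-V/def2-TZVP. Taking the shifts one at a time, from B3LYP-D3(BJ)/def2-SVP to PBE0-D3(BJ)/def2-TZVP//B3LYP-D3(BJ)/def2-SVP the barrier, counted from the separated molecules, rises by 1.6 kcal/mol; both barriers are in electronic energy in the gas phase. Likewise, from B3LYP-D3(BJ)/def2-SVP to ωB97X-D/def2-SVP//B3LYP-D3(BJ)/def2-SVP the barrier, counted from the separated molecules, rises by 4.6 kcal/mol; both barriers are in electronic energy in the gas phase. And finally, from B3LYP-D3(BJ)/def2-SVP to ωB97X-D/6-311+G(d,p)//B3LYP-D3(BJ)/def2-SVP the barrier, counted from the separated molecules, rises by 6.2 kcal/mol; both barriers are in electronic energy in the gas phase.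

Last question: where does the step lead, once the ring is closed in `CC1=C[C@H](Cl)[C@@H](c2cc(F)cc(F)c2)[C@H](C)O1`? The step ends with a -22.0 kcal/mol reaction energy in electronic energy between the minima at the two ends of the path at ωB97M-V/def2-TZVP//B3LYP-D3(BJ)/def2-SVP in the gas phase. The path also carries a -19.6 kcal/mol reaction energy in electronic energy between the minima at the two ends of the path at B3LYP-D3(BJ)/def2-SVP in the gas phase.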